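The forecaster could see the structures, the bonds that change, the level and the medium, and it could see no number of the calculation. The reaction as drawn is `C=C[N:2]=[N+:8]=[N-:6].CCO[CH:9]=[C:3](C)C>>C=C[N:2]1[N:8]=[N:6][C@@H:9](OCC)[C:3]1(C)C`. The step drawn here, read from left to right, is a 1,3-dipolar cycloaddition of an azide to an alkene. Partner A is `C=C[N:2]=[N+:8]=[N-:6]`, which bears N2, N6 and N8, and partner B is `CCO[CH:9]=[C:3](C)C`, which bears C3 and C9. N2 carries the vinyl group, N8 stands between N2 and N6, C9 carries the ethoxy group, and C3 carries two methyl groups. The new bonds N2-C3 and N6-C9 form, and a five-membered ring of N2, N8, N6, C9 and C3 closes. In the same step C3-C9 drops to a single bond, and N2-N8 drops to a single bond.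

The forecaster reasoned that the ethoxy group would donate into the double bond and put the largest occupied-orbital coefficient on C3. It mistakenly expected the largest lobe of the empty orbital of the azide on N2, though in an azide that orbital is larger on the terminal nitrogen, here N6. It also thought that the vinyl group would lower that orbital and make the azide a good acceptor. The forecaster concluded that the main interaction should link C3 and N2, and that N6-C9 should stay noticeably longer than N2-C3. The two methyl groups on C3 were expected to lengthen the N2-C3 contact a little and leave that supposed electronic preference in place. For the barrier, the forecaster reasoned that bending the linear azide and giving up the conjugation of the alkene would carry a real cost. It expected the match between the two partners to ease that cost, and it expected the methyl groups to add to it. The forecaster assumed that the climb would start from a weakly bound complex lying under the separated partners. For the look of the transition state, it reasoned that both forming bonds would still be beyond their final lengths and that the ring would be only partly formed. It also expected the azide to be substantially bent already and charge to have begun to shift. The forecaster concluded that the transition state should be central.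

The calculation locates a saddle point with a single imaginary frequency of 354i cm-1, and along the path the bonds change in one stage. The optimised structure has N2-C3 at 2.20 Å at the transition state. The forecast of 2.15 Å for N2-C3 is 0.05 Å shorter than the calculated value and counts as a hit. The same structure has N6-C9 at 2.14 Å. The forecast of 2.40 Å for N6-C9 is 0.26 Å longer than the calculated value. The guess that N6-C9 would stay noticeably longer than N2-C3 does not hold: N6-C9 is slightly shorter.

The energy of the climb comes next. Here the level is ωB97M-V/def2-TZVP//B3LYP-D3(BJ)/def2-SVP in the gas phase, energies are told in electronic energy and a barrier is measured from the complex of the two partners, save where something else is named. On the deformation of the two partners, the electronic distortion energy of partner B at B3LYP-D3(BJ)/def2-SVP in the gas phase, 10.2 kcal/mol, is smaller than that of partner A, 24.1 kcal/mol. For the height of the saddle point, one set of structures, the saddle point and the minima on both sides as optimised at B3LYP-D3(BJ)/def2-SVP, gives a barrier in electronic energy above the complex of the two partners in the gas phase of 21.8 kcal/mol at B3LYP-D3(BJ)/def2-SVP, 23.9 kcal/mol at B3LYP-D3(BJ)/def2-TZVP, 29.7 kcal/mol at M06-2X/def2-TZVP, 21.8 kcal/mol at PBE0-D3(BJ)/def2-SVP and 27.3 kcal/mol at ωB97M-V/def2-TZVP. The blind forecast of 22.0 kcal/mol for the barrier in electronic energy above the complex of the two partners at ωB97M-V/def2-TZVP//B3LYP-D3(BJ)/def2-SVP in the gas phase lies 5.3 kcal/mol under the calculated value. The closure of the ring carries a reaction energy that comes to -25.9 kcal/mol in electronic energy between the minima at the two ends of the path at ωB97M-V/def2-TZVP//B3LYP-D3(BJ)/def2-SVP in the gas phase.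

The electronic side of the saddle point remains to be read. Charges are IAO charges and bond orders are Wiberg bond orders in the IAO basis, at B3LYP-D3(BJ)/def2-SVP. Between the two molecules, partner A has taken up 0.18 e of charge at the transition state, and partner B has given up 0.18 e of charge at the transition state. For the frontier orbitals, the gap from the HOMO of partner A to the LUMO of partner B at B3LYP-D3(BJ)/def2-SVP, 7.6 eV, is larger than the gap from the HOMO of partner B to the LUMO of partner A at B3LYP-D3(BJ)/def2-SVP, 4.5 eV. The saddle point carries N2-C3 with a bond order of 0.28 at the transition state and N6-C9 with a bond order of 0.35. N2-C3 has made 30% of its change in bond order, and N6-C9 has made 37% of its change in bond order. On average the two forming bonds stand at 33% of their change in bond order. The blind forecast that the transition state would be central does not hold: the transition state is early.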